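Reading the labels in `O=[C:5]=[CH:4]/[CH:6]=[C:9](/C1OCCO1)[CH:3]=[CH2:7]>>O=[C:5]1[CH2:7][CH:3]=[C:9](C2OCCO2)[CH:6]=[CH:4]1`, the one bond to be made is C5-C7, and no bond has to be broken outright. The step drawn here, read from left to right, is a six-electron ring closure of a dienylketene to a cyclohexa-2,4-dienone.

The reactant `[CH2:7]=[CH:3]/[C:9](=[CH:6]\[CH:4]=[C:5]=O)C1OCCO1` is built on an open chain of six carbons, running C5, C4, C6, C9, C3, C7, with double and single bonds alternating along it. At one end stands the ketene: C5 holds the oxygen by a double bond, is doubly bonded to C4 as well, and carries no hydrogen. C4 and C6 carry one hydrogen each. C9 carries no hydrogen; its side group is a dioxolane ring, five-membered, with two oxygens and three carbons, attached through the carbon that lies between the two oxygens. C3 carries one hydrogen, and C7 is a methylene end, so C3 and C7 make up a vinyl group on C9.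

C5-C7 forms between the two ends of the chain, the ketene carbon and the methylene end. The five other bonds of the chain each change order. C5-C4 drops to a single bond, C4-C6 rises to a double bond, C6-C9 drops to a single bond, C9-C3 rises to a double bond, and C3-C7 drops to a single bond. The carbon-oxygen double bond at C5 is drawn on both sides of the arrow, and every hydrogen stays on its carbon.

The product `O=[C:5]1[CH:4]=[CH:6][C:9](C2OCCO2)=[CH:3][CH2:7]1` is new in its six-membered carbon ring: C5 is now a ketone carbon with ring bonds to C4 and C7, C7 is a ring methylene, and C9, across the ring from C5, still bears the dioxolane ring.

Both barriers count from the reactant at its lowest located minimum, at B3LYP-D3(BJ)/def2-SVP, with geometries and harmonic frequencies of that level, as an ideal gas at 298.15 K and 1 atm; in this class one molecule passes through the saddle point. From electronic to Gibbs free energy a barrier adds three changes: zero-point energy, thermal enthalpy, and entropy times minus the temperature. In electronic energy 10.7 kcal/mol, in free energy 11.3 kcal/mol: this reaction's correction comes to +0.6 kcal/mol. By itself the entropy term is +1.6 kcal/mol: on one molecule's way to the saddle point, translation and nearly all rotation stay as they were. Over 66 counted reactions of the class: a median of +1.3 kcal/mol, +0.7 kcal/mol to +2.1 kcal/mol for four in five; here it lies under that range. For a further reaction of the class: its electronic barrier plus 1.3 kcal/mol, margin 0.8 kcal/mol: enough in at least four of five counted reactions. 10.7 kcal/mol plus 1.3 kcal/mol makes 12.0 kcal/mol; computed: 11.3 kcal/mol; the gap, 0.7 kcal/mol, lies inside the margin; the margin is the longer of that range's two sides from the median, so a reaction beyond the end nearer the median can still lie inside it.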